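I start with what is drawn. The chloro member is `CC[C:9](=[O:5])/[C:4](Cl)=[C:2](/C)[O:8][C:1](C)=O` and the ethoxy member is `CCO/[C:4]([C:9](=[O:5])CC)=[C:2](\C)[O:8][C:1](C)=O`. Both have an acetyl group on O8, and O8 sits on C2, which also carries a methyl group. C2 is double-bonded to C4. C4 carries the varied group and is joined to C9, the ketone carbon, whose oxygen is O5.

Now I fix what must happen. The acetyl carbon C1 moves across. O5-C1 forms and O8-C1 breaks. C9-C4 rises to a double bond, and C2-O8 rises to a double bond. O5-C9 drops to a single bond, and C4-C2 drops to a single bond.

The one change sits on C4: chlorine in one member, an ethoxy group in the other. C4 stands in the middle of the chain O5, C9, C4, C2, O8. It makes no new bond to C1 and breaks none.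

The forecaster pictured that chain carrying negative charge at the transition state. It reasoned that chlorine on C4 would stabilise that charge. It reasoned that the ethoxy oxygen would push a lone pair into the backbone and leave it less able to take up charge. It concluded that the chloro member would have the lower barrier. It also guessed how wide the gap between the two would be.

Barriers are counted from the reactant at its lowest located minimum; unless something else is named they are given in electronic energy, in the gas phase, at ωB97M-V/def2-TZVP//B3LYP-D3(BJ)/def2-SVP. On the order of the two members: the blind forecast that the chloro member would have the lower barrier holds: the barrier in electronic energy above the reactant at its lowest located minimum at ωB97M-V/def2-TZVP//B3LYP-D3(BJ)/def2-SVP in the gas phase for the ethoxy member, 16.4 kcal/mol, is higher than that for the chloro member, 14.8 kcal/mol. As for the size of the gap, the blind forecast of 2.0 kcal/mol for the gap by which the chloro member would lie below the other, both barriers taken in electronic energy above the reactant at its lowest located minimum at ωB97M-V/def2-TZVP//B3LYP-D3(BJ)/def2-SVP in the gas phase, came out 0.4 kcal/mol too large, which counts as a hit. I fix the difference and move on: the barrier in electronic energy above the reactant at its lowest located minimum at ωB97M-V/def2-TZVP//B3LYP-D3(BJ)/def2-SVP in the gas phase of the chloro member lies 1.6 kcal/mol below that of the ethoxy member.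

Now I look at the two transition states side by side. By bond order is meant the Wiberg bond order in the IAO basis, by charge the IAO charge, at B3LYP-D3(BJ)/def2-SVP. I ask about the forming bond O5-C1 now. O5-C1 at the transition state of the ethoxy member, 1.72 Å, is shorter than that bond at the transition state of the chloro member, 1.76 Å.

Then the breaking bond O8-C1, which I read inside each member against O5-C1. I take the ethoxy member. O5-C1 at the transition state of the ethoxy member, 1.72 Å, and O8-C1, 1.71 Å, are about the same, and O8-C1 and O5-C1 are about equally far along at the transition state of the ethoxy member. I take the chloro member. O5-C1 at the transition state of the chloro member, 1.76 Å, and O8-C1, 1.74 Å, are about the same.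

Where do the two saddle points sit on the path? The transition state is central in both members. What charge do O5, O8 and C1 carry? The two members are about the same in the charge on O5, the charge on O8 and the charge on C1, all at the transition state.

The chloro member ends at `CC/C(OC(C)=O)=C(\Cl)C(C)=O` and the ethoxy member at `CCO/C(C(C)=O)=C(\CC)OC(C)=O`. How do those ends compare with the starting points? The reaction energy in electronic energy between the separate, relaxed molecules of the two sides at ωB97M-V/def2-TZVP//B3LYP-D3(BJ)/def2-SVP in the gas phase for the ethoxy member, 0.6 kcal/mol, and that for the chloro member, 0.3 kcal/mol, are about the same.

I take one last look at the barriers. The barrier in electronic energy above the reactant at its lowest located minimum at B3LYP-D3(BJ)/def2-SVP in the gas phase for the ethoxy member, 14.0 kcal/mol, is higher than that for the chloro member, 12.9 kcal/mol.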